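The frontier orbitals of the two molecules in `FC(F)[C:7](C(F)F)=[O+:2][O-:6].COCC[OH:1]>>COCC[O:1][C:7](C(F)F)(C(F)F)[O:2][OH:6]` give the starting point: partner A is `[O-:6][O+:2]=[C:7](C(F)F)C(F)F`, which bears O2, O6 and C7, and partner B is `COCC[OH:1]`, which bears O1 and H1. For partner A the calculation places the HOMO of partner A at -7.6 eV at B3LYP-D3(BJ)/def2-SVP and the LUMO of partner A at -3.6 eV at B3LYP-D3(BJ)/def2-SVP. Partner B has the HOMO of partner B at -7.2 eV at B3LYP-D3(BJ)/def2-SVP and the LUMO of partner B at 1.5 eV at B3LYP-D3(BJ)/def2-SVP. Which pairing of a filled with an empty orbital has the narrower gap? The gap from the HOMO of partner B to the LUMO of partner A at B3LYP-D3(BJ)/def2-SVP, 3.6 eV, is smaller than the gap from the HOMO of partner A to the LUMO of partner B at B3LYP-D3(BJ)/def2-SVP, 9.1 eV.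

The step drawn here, read from left to right, is an addition of the O-H bond of a single water or alcohol molecule across a carbonyl oxide, computed in the gas phase.

In partner A, C7 carries two difluoromethyl groups and a double bond to O2, which bears a formal positive charge; O6, bonded to O2, bears a formal negative charge. Partner B is an alcohol, with its O1-H1 group at one end of a two-carbon chain and a methoxy group at the other. In the step, C7-O1 forms, O6-H1 forms and O1-H1 breaks, while C7-O2 drops to a single bond. The product `COCC[O:1][C:7]([O:2][OH:6])(C(F)F)C(F)F` has C7 bonded to O1, O2 and both difluoromethyl carbons, with the former H1 on O6. Do the two new bonds develop in the same measure? How far has H1 moved from O1 at the saddle point? Where on the path does that point lie, and how much charge has crossed between the partners?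

The optimised transition state has 2.09 Å for C7-O1 and 1.69 Å for O6-H1 and 1.01 Å for O1-H1 at the transition state. The path opens with O1-H1 measuring 0.98 Å at the reactant end of the path. Its other end has C7-O1 measuring 1.39 Å at the product end of the path and O6-H1 measuring 0.99 Å. In what follows, by bond order is meant the Wiberg bond order in the IAO basis, by charge the IAO charge, at B3LYP-D3(BJ)/def2-SVP. C7-O1 has made 23% of its change in bond order at the transition state. For the two bonds to H1, at the transition state, O6-H1 and O1-H1 are about equally far along. At this saddle point C7-O2 has a C7-O2 bond order of 1.44 at the transition state. On average the three forming and breaking bonds stand at 15% of their change in bond order, and the saddle point is early. Which partner gives up electrons on the way to this point? Partner B has given up 0.12 e of charge at the transition state, and partner A has taken up 0.12 e of charge at the transition state.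

How high does the step stand? Here energies are given in electronic energy at ωB97M-V/def2-TZVP//B3LYP-D3(BJ)/def2-SVP in the gas phase and a barrier is counted from the separated molecules, unless something else is named. The calculation gives a -4.6 kcal/mol barrier above the separated molecules, in electronic energy at ωB97M-V/def2-TZVP//B3LYP-D3(BJ)/def2-SVP in the gas phase. The same saddle point has a 2.5 kcal/mol barrier above the complex of the two partners, in electronic energy at ωB97M-V/def2-TZVP//B3LYP-D3(BJ)/def2-SVP in the gas phase. Counted from the separated molecules this barrier is negative: the two first bind to a complex 7.1 kcal/mol below them, and the saddle point still lies below where they started. The step ends with a -62.3 kcal/mol reaction energy between the separate, relaxed molecules of the two sides, in electronic energy at ωB97M-V/def2-TZVP//B3LYP-D3(BJ)/def2-SVP in the gas phase.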